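Let us begin with what the forecaster could see, and what not. It had the two reactants, `C[C:2](O)=[O:5]` and `[H]/N=[N:4]/[CH:1]=C`, and the single product, `[H]/N=[N:4]\[O:5][C:2](C)(O)[CH:1]=C`. It had the list of bonds that change. It had none of the numbers that you will meet below.

What can you read off these structures yourself? In the reactants C1 is bonded to N4, and C2 carries a double bond to O5. In the product C1 sits on C2, and O5 sits on N4. So C2-C1 forms, O5-N4 forms and C1-N4 breaks, while C2-O5 drops to a single bond. The four reacting atoms close a ring of four at the saddle point.

How did the forecaster go on from there? The forecaster reasoned that a four-centre exchange of this kind offers poor overlap, so the barrier should be very high. It reasoned that the methyl and hydroxyl groups on C2 would make that carbon a poor electrophile. It thought that the vinyl carbon C1 would gain no new stabilisation. The forecaster argued that a strong carbon-oxygen pi bond and a carbon-nitrogen sigma bond would be traded for a carbon-carbon sigma bond and a weak nitrogen-oxygen sigma bond. The forecaster concluded that the product should lie above the reactants, and that the transition state should be late. For such a transition state it expected C1-N4 to be well stretched and O5-N4 to be fairly short already. The forecaster thought that the difficulty of the exchange and the cost of the product would combine in the barrier.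

Now to the calculation, geometry first. The saddle point shows 1.77 Å for C2-C1 and 2.06 Å for O5-N4 and 2.00 Å for C1-N4 at the transition state.

How far has each bond changed there? One definition before the answer: by bond order is meant the Wiberg bond order in the IAO basis, by charge the IAO charge, at B3LYP-D3(BJ)/def2-SVP on the data set's geometries. The calculation gives a bond order of 0.64 for C2-C1 at the transition state, a bond order of 0.33 for O5-N4 and a bond order of 0.42 for C1-N4. For the carbonyl bond it gives a bond order of 1.30 for C2-O5. On the shares of change: C2-C1 has made 66% of its change in bond order, and C1-N4 has made 63% of its change in bond order. For the nitrogen-oxygen bond, O5-N4 has made 34% of its change in bond order. Over all three, on average the three forming and breaking bonds stand at 54% of their change in bond order. The calculation also gives a synchronicity of 0.81 at the transition state.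

How high is the saddle point? You need a convention before any energy: unless something else is named, an energy here is an electronic energy at B3LYP-D3/TZVP in the gas phase, and a barrier is counted from the separate reactants, each as the data set optimised it on its own. The RGD1 data set reports no path followed from this saddle point at a DFT level; it assigned the saddle point to this reaction with a trained classifier; the energies, at B3LYP-D3/TZVP, are the set's own, and the bond orders and charges are ours, at B3LYP-D3(BJ)/def2-SVP on the set's geometries. The calculation gives a barrier of 71.4 kcal/mol in electronic energy at B3LYP-D3/TZVP in the gas phase (above the separate reactants, each as the data set optimised it on its own). For the two sides it gives a reaction energy of 16.9 kcal/mol in electronic energy at B3LYP-D3/TZVP in the gas phase (between the molecules of the two sides, each as the data set optimised it on its own). For the way back it gives a reverse barrier in electronic energy at B3LYP-D3/TZVP in the gas phase (above the product as the data set optimised it on its own) that comes to 54.5 kcal/mol.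

Now take the verdicts one at a time. On the breaking bond: the blind forecast of 1.95 Å for C1-N4 at the transition state is 0.05 Å shorter than the calculated value and counts as a hit. On the nitrogen-oxygen bond: the forecast of 1.85 Å for O5-N4 is 0.21 Å shorter than the calculated value. On the look of the transition state: the blind forecast that the transition state would be late does not hold: this is a central transition state. On the barrier: the blind forecast of 48.0 kcal/mol for the barrier in electronic energy at B3LYP-D3/TZVP in the gas phase (above the separate reactants, each as the data set optimised it on its own) lies 23.4 kcal/mol under the calculated value.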